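Two bonds to make in `c1coc([N+:11]#[C-:8])c1.CO[c:1]1[n:7][n:6][c:3](OC)[n:5][n:2]1>>CO[C@:1]12[C:8](=[N:11]c3ccco3)[C@:3](OC)([N:6]=[N:7]1)[N:5]=[N:2]2`: C8-C1 and C8-C3. As drawn, no bond breaks outright. As drawn, from left to right, this step is a [4+1] cycloaddition of an isocyanide to a 1,2,4,5-tetrazine.

Reading the structures: C8 is the terminal carbon of the isocyanide, with a formal negative charge, and N11 carries the formal positive charge and the five-membered oxygen ring. C1 and C3 are the two ring carbons of the six-membered ring, opposite each other, and each carries a methoxy group. C8 ends up bridging them. In the drawn product, N2-N5 rises to a double bond and N6-N7 rises to a double bond. Around C1, C1-N2 and C1-N7 each drop to a single bond; around C3, N5-C3 and C3-N6 each drop to a single bond. C8-N11 is drawn triple on the left and double on the right.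

The saddle point and the minima on both sides were optimised at B3LYP-D3(BJ)/def2-SVP, and every other level here is a single point on those structures. How high is this saddle point at the level that located it? What do the other levels give for the same structures? How far does each stand from the geometry's own value?

What follows is electronic energy at B3LYP-D3(BJ)/def2-SVP in the gas phase, with each barrier counted from the separated molecules, wherever nothing else is named. The geometry's own level puts the step at a barrier that comes to 17.1 kcal/mol in electronic energy above the separated molecules at B3LYP-D3(BJ)/def2-SVP in the gas phase. Changing the basis set gives a barrier that comes to 16.1 kcal/mol in electronic energy above the separated molecules at B3LYP-D3(BJ)/6-31G(d)//B3LYP-D3(BJ)/def2-SVP in the gas phase. Moving to another functional with the original basis set gives a barrier that comes to 11.4 kcal/mol in electronic energy above the separated molecules at PBE0-D3(BJ)/def2-SVP//B3LYP-D3(BJ)/def2-SVP in the gas phase. The next single point brings a barrier that comes to 19.6 kcal/mol in electronic energy above the separated molecules at M06-2X/6-311+G(d,p)//B3LYP-D3(BJ)/def2-SVP in the gas phase. The remaining one brings a barrier that comes to 21.2 kcal/mol in electronic energy above the separated molecules at ωB97M-V/def2-TZVP//B3LYP-D3(BJ)/def2-SVP in the gas phase.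

Now the reaction energies, in the same order. The geometry's own level has a reaction energy of 0.2 kcal/mol in electronic energy between the separate, relaxed molecules of the two sides at B3LYP-D3(BJ)/def2-SVP in the gas phase. Next in line stands a reaction energy of -1.7 kcal/mol in electronic energy between the separate, relaxed molecules of the two sides at B3LYP-D3(BJ)/6-31G(d)//B3LYP-D3(BJ)/def2-SVP in the gas phase. Then comes a reaction energy of -8.7 kcal/mol in electronic energy between the separate, relaxed molecules of the two sides at PBE0-D3(BJ)/def2-SVP//B3LYP-D3(BJ)/def2-SVP in the gas phase. After that I note a reaction energy of 0.8 kcal/mol in electronic energy between the separate, relaxed molecules of the two sides at M06-2X/6-311+G(d,p)//B3LYP-D3(BJ)/def2-SVP in the gas phase. The list closes with a reaction energy of -0.2 kcal/mol in electronic energy between the separate, relaxed molecules of the two sides at ωB97M-V/def2-TZVP//B3LYP-D3(BJ)/def2-SVP in the gas phase.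

What about the distance of each barrier from the geometry's own value? Starting with the basis set, in electronic energy in the gas phase, the change from B3LYP-D3(BJ)/def2-SVP to B3LYP-D3(BJ)/6-31G(d)//B3LYP-D3(BJ)/def2-SVP moves the barrier, counted from the separated molecules, by 1.0 kcal/mol: the two values count as about the same. For the next entry, in electronic energy in the gas phase, the change from B3LYP-D3(BJ)/def2-SVP to PBE0-D3(BJ)/def2-SVP//B3LYP-D3(BJ)/def2-SVP lowers the barrier, counted from the separated molecules, by 5.7 kcal/mol. Then, in electronic energy in the gas phase, the change from B3LYP-D3(BJ)/def2-SVP to M06-2X/6-311+G(d,p)//B3LYP-D3(BJ)/def2-SVP raises the barrier, counted from the separated molecules, by 2.5 kcal/mol. For the remaining entry, in electronic energy in the gas phase, the change from B3LYP-D3(BJ)/def2-SVP to ωB97M-V/def2-TZVP//B3LYP-D3(BJ)/def2-SVP raises the barrier, counted from the separated molecules, by 4.1 kcal/mol.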